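`C/[CH:8]=[N+:2](/C)[O-:4].COCC[C:5]#[CH:7]>>COCC[C:5]1=[CH:7][C@H:8](C)[N:2](C)[O:4]1`

`C/[CH:8]=[N+:2](/C)[O-:4].FC(F)(F)OC[C:5]#[CH:7]>>C[C@H:8]1[N:2](C)[O:4][C:5](COC(F)(F)F)=[CH:7]1`

As drawn, from left to right, either reaction is a 1,3-dipolar cycloaddition of a nitrone to an alkyne.

What stays the same in the methoxymethyl member and the trifluoromethoxy member: the nitrone, and a terminal alkyne as its partner. In the nitrone, C8 bears one hydrogen and a methyl and is doubly bonded to N2. N2 bears the formal plus charge, a second methyl and O4, which bears the formal minus charge. In the alkyne, C7 is the end with the hydrogen and C5 is the end with the chain. Two bonds form in each reaction: C8-C7 and O4-C5. No bond is drawn as breaking. C8-N2 drops to a single bond, and the triple bond C7-C5 ends up as a double bond.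

The one change sits in the chain on C5. In both alkynes a methylene is attached directly to C5. In the methoxymethyl member that methylene bears a methoxymethyl group, and in the trifluoromethoxy member it bears a trifluoromethoxy group, an oxygen linked to a carbon with three fluorines. The changed group stands on neither C5 nor C7: one methylene separates it from C5, the atom that gains the bond to O4.

Each product is a neutral ring of five atoms, O4, N2, C8, C7 and C5, with the chain still on C5 and C8 now a stereocentre.

The two barriers have one kind of zero: the separated molecules; all barriers here are electronic energies in the gas phase; at 1.0 kcal/mol or less a gap counts as too close to call; the geometries come from B3LYP-D3(BJ)/def2-SVP for both levels.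

The barriers at B3LYP-D3(BJ)/def2-SVP are 7.0 kcal/mol for the methoxymethyl member and 5.2 kcal/mol for the trifluoromethoxy member; the trifluoromethoxy member's is the lower by 1.8 kcal/mol.

At B3LYP-D3(BJ)/def2-TZVP, the methoxymethyl member has a barrier of 13.8 kcal/mol and the trifluoromethoxy member one of 10.2 kcal/mol; the gap is 3.6 kcal/mol, and the lower barrier is the trifluoromethoxy member's.

Between B3LYP-D3(BJ)/def2-SVP and B3LYP-D3(BJ)/def2-TZVP the two barriers move by +6.8 kcal/mol (the methoxymethyl member) and +5.0 kcal/mol (the trifluoromethoxy member); the gap between the two, counted as the trifluoromethoxy member's barrier less the methoxymethyl member's, changes from -1.8 kcal/mol to -3.6 kcal/mol, by 1.8 kcal/mol.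

With 266 pairs of 274 reactions of this class counted, 4.9 kcal/mol is the median size of a barrier's move and 0.4 kcal/mol that of a gap's; eight of ten gaps move by 0.8 kcal/mol or less; among the 183 pairs with a called gap at B3LYP-D3(BJ)/def2-SVP the order is the same at B3LYP-D3(BJ)/def2-TZVP for 165, the other way round for none and too close to call for 18; this pair is one of those counted.

For a further pair of this class, the gap at B3LYP-D3(BJ)/def2-TZVP is estimated as the gap at B3LYP-D3(BJ)/def2-SVP, plus or minus 0.8 kcal/mol in eight cases of ten; against a gap's 0.4 kcal/mol, a barrier's own median move is 4.9 kcal/mol: twice as much or more; how true either level is lies outside these numbers.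

The gap of this pair moves by 1.8 kcal/mol, which lies beyond the 0.8 kcal/mol of eight in ten; and the order stands: the lower barrier is the trifluoromethoxy member's at B3LYP-D3(BJ)/def2-SVP and at B3LYP-D3(BJ)/def2-TZVP.

How often such an estimate holds was counted on some computed cases of the class; for further cases it may hold less often.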